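Which groups sit on or next to the reacting atoms can be read straight off the structures as drawn: `CC(=O)N(C)[C:10](C)=[CH2:9].C[C:5](=[O:3])[O:7][OH:6]>>CC(=O)N(C)[C@@:10]1(C)[CH2:9][O:6]1.C[C:5]([OH:3])=[O:7]`.

The step drawn here, read from left to right, is an epoxidation of an alkene by a peracid (the Prilezhaev reaction).

What does the alkene carry? In `[CH2:9]=[C:10](C)N(C)C(C)=O` the double bond joins C9 and C10. C9 is a methylene end with two hydrogens and no other group. C10 bears a methyl group and a nitrogen. That nitrogen belongs to an amide: it holds a methyl group of its own and an acetyl group, and the carbonyl carbon of the acetyl group stands next to the nitrogen. The two alkene carbons are therefore unlike, with the whole substitution on C10.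

What does the peracid carry? In `C[C:5](=[O:3])[O:7][OH:6]` C5 bears a methyl group, a double bond to O3 and a single bond to O7. O7 is joined to O6, and O6 holds H6. O6 is the outer oxygen of the chain, with a single hydrogen on it.

Which bonds form? Three do. C9-O6 and C10-O6 are new bonds, and they put O6 on both alkene carbons. H6-O3 is the third new bond, and it gives the former carbonyl oxygen a hydrogen.

Which bonds break? Two do: O6-H6 and O6-O7. O6 thus leaves the peracid entirely, losing both of its partners there.

Which bonds only change their order? C9-C10 drops to a single bond. O7-C5 rises to a double bond, and C5-O3 drops to a single bond. The two oxygens on C5 have thereby exchanged their roles: O7 is now the carbonyl oxygen and O3 the hydroxyl oxygen.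

What comes out at the end? The product `CC(=O)N(C)[C@@:10]1(C)[CH2:9][O:6]1` has a three-membered ring of two carbons and one oxygen. In it C10 carries O6, C9, its methyl group and the amide nitrogen, all as drawn, while C9 keeps its two hydrogens. The other product is the carboxylic acid `CC(=O)O`.

How far have these bonds come at the saddle point, and where does this step stand among its like?

Energies are electronic, at B3LYP-D3(BJ)/def2-SVP in the gas phase, counted from the complex of the two partners; how far a bond has come means the share made of its change in Wiberg bond order between the path's two ends. The barrier comes to 21.7 kcal/mol, the reaction energy to -52.5 kcal/mol. The saddle point in numbers: C9-O6 2.11 Å (bond order 0.30), C10-O6 2.37 Å (bond order 0.13), H6-O3 1.74 Å (bond order 0.11), O6-H6 0.99 Å (bond order 0.76) and O6-O7 1.79 Å (bond order 0.56).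

At the saddle point the several forming and breaking bonds have come 20% of their way on the mean; its class, 120 steps computed alike, has a median of 28%, with eight of ten from 23% to 32%: this step lies under the lower end of that span. Cut in two at their median reaction energy, -52.6 kcal/mol, these steps part so: the more downhill half has its saddle points at a median of 27%, the other half at 29%: in this class the bonds have come less far at the saddle points of the more downhill steps; this step is of the less downhill half. Three classes, computed alike and ordered by their median reaction energies, each with that median and, behind it, the median of how far the bonds have come at its saddle points: this step's class, 120 steps: -52.6 kcal/mol, 28%; a [3,3]-sigmatropic rearrangement of an allylic cyanate or thiocyanate to an isocyanate or isothiocyanate, 162 steps: -29.8 kcal/mol, 38%; a [2+2] cycloreversion of a beta-lactam to an alkene and an isocyanate, 34 steps: +13.8 kcal/mol, 66%. Within 5 points of the median of this step's class: there lie eight of ten or more of its steps, and so much a next step of the class has to allow for; less far the more downhill that next step is.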